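At the reactant end of the path, before any bond has started to change, two molecules stand as partners: the azide `C=CCN=[N+]=[N-]` and the alkene `C=C(C)C`. With labels on the reacting atoms, the whole change is written `C=CC[N:9]=[N+:5]=[N-:2].C[C:4](C)=[CH2:3]>>C=CC[N:9]1[N:5]=[N:2][C:4](C)(C)[CH2:3]1`. As drawn, from left to right, this step is a 1,3-dipolar cycloaddition of an azide to an alkene.

The azide holds a chain of three nitrogens. N9 is the inner nitrogen, joined to the carbon chain; N5 stands in the middle with a formal positive charge; N2 is the open end, with a formal negative charge and no substituent. The group on N9 is an allyl group: a methylene carbon bonded to N9, then a vinyl group. This methylene carbon stands between the azide chain and the allyl group's own carbon-carbon double bond, which appears unchanged in the product as drawn. The alkene has two unlike ends. C3 is a methylene end, with two hydrogens and no other group. C4 carries two methyl groups and no hydrogen.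

Two bonds form between the partners. N9-C3 is a new bond between the allyl-bearing nitrogen and the methylene end of the alkene. N2-C4 is a new bond between the open end of the azide and the carbon with the two methyl groups. In the same step N9-N5 drops to a single bond, and C3-C4 drops to a single bond. N5-N2 is drawn as a double bond on both sides of the arrow. No bond breaks.

The product `C=CC[N:9]1[CH2:3][C:4](C)(C)[N:2]=[N:5]1` holds a ring of three nitrogens and two carbons, and no atom in it bears a formal charge. Going round this ring from N9, the atoms stand in the sequence N5, N2, C4, C3. N9 still carries the allyl group and now has single bonds to N5 and C3. C4 is bonded to N2, to C3 and to its two methyl groups. C3 is a ring methylene between N9 and C4. At the saddle point the reacting atoms N9, N5, N2, C4 and C3 make up a ring of five atoms.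

A bond's progress is the share made of its change in Wiberg bond order from end to end of the path; the energies, electronic, in the gas phase, at B3LYP-D3(BJ)/def2-SVP, count from the complex of the two partners. The barrier comes to 19.5 kcal/mol, the reaction energy to -24.4 kcal/mol. At the saddle point N9-C3 measures 2.16 Å (bond order 0.33) and N2-C4 measures 2.18 Å (bond order 0.33). There the two forming bonds have come 34% of their way on the mean; in its class, 434 steps computed alike, the median is 35% and eight of ten lie between 26% and 39%: this step lies inside that span. Cut in two at their median reaction energy, -21.0 kcal/mol, these steps part so: the more downhill half has its saddle points at a median of 34%, the other half at 37%: in this class the bonds have come less far at the saddle points of the more downhill steps; this step is of the more downhill half. Over 87 classes computed alike the classes' saddle points lie at a median of 27% in the most downhill third of the classes, by their median reaction energies (-107.9 kcal/mol to -31.5 kcal/mol), of 39% in the middle third and of 51% in the third at the uphill end (-9.5 kcal/mol to +39.7 kcal/mol); this step's class, at -21.0 kcal/mol, stands in the middle third; for related steps textbooks know this direction, the more downhill the earlier the saddle point, as the Hammond postulate. In this step's class the bonds have come within 9 points of the class's median in eight of ten or more of the steps: so much to allow for on a next step of the class; less far the more downhill that next step is.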